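The question is which bonds are made and which change in `c1ccc([C:6](=[O:5])[N-:4][N+:7]#[C:3]c2ccccc2)cc1>>c1ccc(-[c:6]2[o:5][c:3](-c3ccccc3)[n:7][n:4]2)cc1`, and what barrier the step has. As drawn, from left to right, this step is a ring closure of an N-acyl nitrile imine to a 1,3,4-oxadiazole.

The bond to be made is C3-O5, which joins the carbon of the triple bond to the carbonyl oxygen. Nothing has to be broken outright: the other three changes are changes of bond order. C6-O5 drops to a single bond. N4-C6 rises to a double bond. C3-N7 goes from the triple bond of the reactant to a ring bond drawn as double. The bond between the two nitrogens is a single bond on both sides of the arrow.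

The reactant is an open chain of five atoms in the sequence O5, C6, N4, N7, C3, and none of these atoms carries a hydrogen. O5 is the carbonyl oxygen, bonded to C6 alone. C6 bears a phenyl group and is joined to N4, which carries the formal negative charge. N7 carries the formal positive charge and is triply bonded to C3, and C3 bears the second phenyl group. The two formal charges cancel, and the reactant is neutral overall.

The product has a new five-membered ring, closed by C3-O5. O5 now stands between C3 and C6, each of these carbons bears its phenyl group, and the two nitrogens lie next to one another in the ring. The formal charges are gone.

On geometries from B3LYP-D3(BJ)/def2-SVP throughout: electronic energies in the gas phase, with barriers from the reactant at its lowest located minimum. Between B3LYP-D3(BJ)/def2-SVP and ωB97M-V/def2-TZVP this step's barrier moves by -1.4 kcal/mol: from 6.5 kcal/mol to 5.1 kcal/mol. For that change the class's median is -1.4 kcal/mol over 44 steps computed alike; eight of ten lie between -2.2 kcal/mol and -1.3 kcal/mol; this step lies inside that span. In eight of ten or more of these steps the class's median, added to the barrier at B3LYP-D3(BJ)/def2-SVP, gave the barrier at ωB97M-V/def2-TZVP to within 0.8 kcal/mol: on a next step of the class computed alike allow for that much. For this step too the sum came within the allowance: 5.1 kcal/mol, 0.0 kcal/mol from its barrier at ωB97M-V/def2-TZVP.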